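`C[C:1](=[O:8])[SiH2:2]c1ccccc1F`

The carbonyl carbon C1 carries a methyl group and a silicon atom, Si2, and Si2 in turn carries two hydrogens and a fluorinated benzene ring: `C[C:1](=[O:8])[SiH2:2]c1ccccc1F>>C[C:1][O:8][SiH2:2]c1ccccc1F`. The step drawn here, read from left to right, is a 1,2-shift of silicon from carbon to oxygen in an acylsilane.

Start with the left-hand molecule, `C[C:1](=[O:8])[SiH2:2]c1ccccc1F`. C1 has three neighbours: the methyl carbon, O8 through a double bond, and Si2 through a single bond. O8 has C1 as its one neighbour. Si2 has four neighbours: C1, the two hydrogens and a carbon of the benzene ring. That ring has six carbons, and the fluorine stands on the ring carbon directly beside the one that holds the silicon. The drawing shows no formal charge on any atom.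

All the changes lie among C1, O8 and Si2. Si2-C1 breaks. Si2-O8 forms. C1-O8 drops to a single bond, and C1 and O8 remain bonded on both sides of the arrow. The methyl group remains on C1, and the two hydrogens and the ring remain on Si2. The bond from Si2 to the ring is not among the bonds that change, and neither is any bond inside the ring. Both sides of the arrow hold the same atoms, so the two structures are isomers.

In the product, `C[C:1][O:8][SiH2:2]c1ccccc1F`, O8 now links C1 and Si2. C1 now bears two neighbours, the methyl carbon and O8, and no hydrogen. Si2 has O8 in the place of C1.

Barriers from the reactant at its lowest located minimum, in electronic energy, in the gas phase, on geometries optimised at B3LYP-D3(BJ)/def2-SVP. Between M06-2X/def2-TZVP and ωB97M-V/def2-TZVP this step's barrier moves by +0.1 kcal/mol: from 30.2 kcal/mol to 30.3 kcal/mol. The 81 steps of its class computed alike show -0.2 kcal/mol in the median for that change, eight of ten between -0.4 kcal/mol and +0.1 kcal/mol: this step lies at the upper edge of that span. The class's median move, -0.2 kcal/mol, is small: what counts on a next step of this class computed alike is the allowance: the barrier at M06-2X/def2-TZVP with the median added came within 0.3 kcal/mol of the barrier at ωB97M-V/def2-TZVP in eight of ten or more of these steps. For this step the sum is 30.0 kcal/mol and the barrier at ωB97M-V/def2-TZVP 30.3 kcal/mol: 0.3 kcal/mol apart, within the allowance; with nothing added the two barriers lie 0.1 kcal/mol apart; this step is itself among the 81 steps counted.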